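How far along its path does the saddle point lie when this diazo compound meets this thiocarbonyl group, and does the step go with its class?

Good question, and the place to begin is the drawing, with the groups that sit on or next to the reacting atoms: `COC(=O)[CH:9]=[N+:6]=[N-:5].CC[C:8](C)=[S:1]>>CC[C@:8]1(C)[N:5]=[N:6][C@@H:9](C(=O)OC)[S:1]1`. As drawn, from left to right, this step is a 1,3-dipolar cycloaddition of a diazo compound to a thiocarbonyl group.

Take the diazo compound, `COC(=O)[CH:9]=[N+:6]=[N-:5]`, from its carbon end. C9 carries one hydrogen and a methyl ester group. The ester is joined to C9 through its carbonyl carbon, and that carbonyl carbon is the direct neighbour of the reacting carbon. C9 is double-bonded to N6. N6 bears the formal positive charge, and N5, the terminal nitrogen, bears the formal negative charge.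

Now the other molecule, `CC[C:8](C)=[S:1]`. C8 carries a methyl group and an ethyl group, and its double bond goes to S1. Neither C8 nor S1 carries a hydrogen.

The drawn product is `CC[C@:8]1(C)[N:5]=[N:6][C@@H:9](C(=O)OC)[S:1]1`. Walk round its ring atom by atom: C8, N5, N6, C9, S1, and back to C8. Two bonds form. C9-S1 is the new bond from the ester-bearing carbon to sulfur, and N5-C8 is the new bond from the terminal nitrogen to the carbon of the thiocarbonyl group. C9-N6 drops to a single bond, and S1-C8 drops to a single bond. The drawing has a double bond between N5 and N6 on both sides of the arrow, and it says nothing further of that pair. The formal charges of the diazo group are gone from the product.

Each molecule therefore meets the other at two atoms: C9 and N5 on one side, S1 and C8 on the other. N6 stands between C9 and N5 and takes no new partner. At the saddle point these reacting atoms form a ring of five atoms, and the ester carbonyl group there is s-cis to the C9-N6 bond.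

The substituents stay where they were. In the product, C8 still has its methyl and ethyl groups and C9 still has its hydrogen and ester group, and both carbons are stereocentres as drawn. What remains to ask is where on the path between these two ends the saddle point stands.

How far a bond has come means the share that it has made of its change in Wiberg bond order between the path's two ends; energies are electronic, at B3LYP-D3(BJ)/def2-SVP, in the gas phase, counted from the complex of the two partners. The step has a barrier of 14.8 kcal/mol and a reaction energy of -14.5 kcal/mol. The saddle point has C9-S1 at 2.45 Å (bond order 0.33) and N5-C8 at 2.15 Å (bond order 0.35). 35%: so far, on the mean, the two forming bonds have come at the saddle point; over 49 steps of the class, computed alike, the median is 31%, and the middle eight tenths run from 27% to 37%: this step lies inside that span. Of these steps the half with a reaction energy of -23.1 kcal/mol or under has its saddle points at a median of 28%, the other half at 36%: in this class the bonds have come less far at the saddle points of the more downhill steps; this step is of the less downhill half. Three classes computed alike, in the order of their median reaction energies, each with that median and with the median of how far the bonds have come at its saddle points: a reduction of a carbonyl group by a borane (hydride from boron to carbon), 143 steps: -41.0 kcal/mol, 31%; this step's class, 49 steps: -23.1 kcal/mol, 31%; a retro-Diels-Alder loss of an alkene from a bicyclooctadiene to an arene, 114 steps: -5.2 kcal/mol, 51%. Eight of ten or more of the steps of this step's class keep within 6 points of its median; allow for as much on a next step of the class; less far the more downhill that next step is. On the same geometries the more reliable ωB97M-V/def2-TZVP gives this step a reaction energy of -21.8 kcal/mol. At ωB97M-V/def2-TZVP the median reaction energy for this step's class would be about -31 kcal/mol in place of -23.1 kcal/mol.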